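Take the bonds that have to be made and broken in `C/[CH:3]=[CH:5]/[CH:4]=[CH:7]/Cl.CCC[CH:8]=[O:9]>>CCC[C@@H:8]1[C@H:7](Cl)[CH:4]=[CH:5][C@H:3](C)[O:9]1`. C7-C8 and C3-O9 are the two bonds that form. C5-C3, C7-C4 and C8-O9 each drop to a single bond, and C4-C5 rises to a double bond. C7 carries the chlorine, C3 the methyl group and C8 the propyl group, and the product holds C3, C5, C4, C7, C8 and O9 in one ring of six atoms. As drawn, from left to right, this step is a hetero-Diels-Alder reaction of a diene with a heterodienophile.

A sceptic asks next where the structures behind any energy come from. The saddle point and the minima on both sides were optimised at B3LYP-D3(BJ)/def2-SVP. At that saddle point the reacting atoms form a ring of six atoms, in an endo shape with the propyl group as the reference group. Every other level named here is a single point on those geometries. Two questions are open: how high is the barrier, and how far does its value differ from level to level?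

Any number needs its terms fixed: unless something else is named, barriers are counted from the separated molecules and given in electronic energy, in the gas phase, at B3LYP-D3(BJ)/def2-SVP. What does the geometry's own level say? The calculation gives a barrier of 18.6 kcal/mol in electronic energy above the separated molecules at B3LYP-D3(BJ)/def2-SVP in the gas phase. And how do the two sides of the step stand to each other? For them the calculation has a -26.4 kcal/mol reaction energy in electronic energy between the separate, relaxed molecules of the two sides at B3LYP-D3(BJ)/def2-SVP in the gas phase.

What has to be known now is what a second level makes of these structures. Take ωB97X-D/def2-SVP, which keeps the basis set of the optimisation and changes the functional. Its answer for the saddle point is a barrier of 22.3 kcal/mol in electronic energy above the separated molecules at ωB97X-D/def2-SVP//B3LYP-D3(BJ)/def2-SVP in the gas phase. For the two sides it brings a -31.1 kcal/mol reaction energy in electronic energy between the separate, relaxed molecules of the two sides at ωB97X-D/def2-SVP//B3LYP-D3(BJ)/def2-SVP in the gas phase. In electronic energy in the gas phase, the change from B3LYP-D3(BJ)/def2-SVP to ωB97X-D/def2-SVP//B3LYP-D3(BJ)/def2-SVP raises the barrier, counted from the separated molecules, by 3.7 kcal/mol.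

What happens when the functional stays and the basis set changes? With ωB97X-D/6-311+G(d,p) the saddle point stands at a barrier of 23.8 kcal/mol in electronic energy above the separated molecules at ωB97X-D/6-311+G(d,p)//B3LYP-D3(BJ)/def2-SVP in the gas phase. The two sides are then separated in energy by a -27.2 kcal/mol reaction energy in electronic energy between the separate, relaxed molecules of the two sides at ωB97X-D/6-311+G(d,p)//B3LYP-D3(BJ)/def2-SVP in the gas phase. In electronic energy in the gas phase, the change from B3LYP-D3(BJ)/def2-SVP to ωB97X-D/6-311+G(d,p)//B3LYP-D3(BJ)/def2-SVP raises the barrier, counted from the separated molecules, by 5.2 kcal/mol.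

One basis set of this series remains, in ωB97X-D/def2-TZVP. The answer there is a barrier of 25.8 kcal/mol in electronic energy above the separated molecules at ωB97X-D/def2-TZVP//B3LYP-D3(BJ)/def2-SVP in the gas phase. The two sides come to a -25.2 kcal/mol reaction energy in electronic energy between the separate, relaxed molecules of the two sides at ωB97X-D/def2-TZVP//B3LYP-D3(BJ)/def2-SVP in the gas phase. In electronic energy in the gas phase, the change from B3LYP-D3(BJ)/def2-SVP to ωB97X-D/def2-TZVP//B3LYP-D3(BJ)/def2-SVP raises the barrier, counted from the separated molecules, by 7.2 kcal/mol.

And a different functional, on a basis set already met? That is M06-2X/6-311+G(d,p), which places the saddle point at a barrier of 22.1 kcal/mol in electronic energy above the separated molecules at M06-2X/6-311+G(d,p)//B3LYP-D3(BJ)/def2-SVP in the gas phase. Its figure for the two sides is a -29.9 kcal/mol reaction energy in electronic energy between the separate, relaxed molecules of the two sides at M06-2X/6-311+G(d,p)//B3LYP-D3(BJ)/def2-SVP in the gas phase. In electronic energy in the gas phase, the change from B3LYP-D3(BJ)/def2-SVP to M06-2X/6-311+G(d,p)//B3LYP-D3(BJ)/def2-SVP raises the barrier, counted from the separated molecules, by 3.5 kcal/mol.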